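`CN1[CH2:5][CH:7]=[CH:9][CH2:6]1>>Cn1[cH:5][cH:7][cH:9][cH:6]1.[H][H]`

`CN1[CH2:5][CH:7]=[C:9](Br)[CH2:6]1>>Cn1[cH:5][cH:7][c:9](Br)[cH:6]1.[H][H]`

The two reactions drawn here belong to one class: read from left to right, each is a loss of dihydrogen from a five-membered ring (a 1,4-elimination across the ring).

In both reactions the ring holds one nitrogen and four carbons, the nitrogen carries a methyl group, and C7 and C9 share the ring's double bond. C5 and C6 are the ring carbons bonded to nitrogen, and each gives up one hydrogen atom: H5-C5 and C6-H6 break, and H5-H6 forms. Within the ring as drawn, C5-C7 and C9-C6 rise to double bonds and C7-C9 drops to a single bond. The one group that is changed sits on C9: the hydrogen member has a hydrogen atom there, the bromo member a bromine atom. C9 is bonded to C6, so the group stands next to a carbon that gives up a hydrogen atom, and its own bond to C9 neither forms nor breaks. The products are dihydrogen and a pyrrole with the methyl group still on nitrogen: the hydrogen member gives the pyrrole with hydrogen on C9, the bromo member the pyrrole with bromine on C9.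

The barriers are told at B3LYP-D3(BJ)/def2-SVP, in the gas phase, all of them; no structure is optimised anew for the other kind of energy: geometries and harmonic frequencies are those of B3LYP-D3(BJ)/def2-SVP; either member's barrier starts from the reactant at its lowest located minimum; a gap is called only where it is larger than 1.0 kcal/mol; 298.15 K and 1 atm, ideal gas, are the conditions of the free energies. For the hydrogen member the barrier in electronic energy is 45.2 kcal/mol, for the bromo member it is 46.7 kcal/mol: the hydrogen member has the lower one, by 1.5 kcal/mol. In free energy the calculation gives 41.3 kcal/mol for the hydrogen member and 42.8 kcal/mol for the bromo member, a gap of 1.5 kcal/mol with the hydrogen member as the lower. From electronic energy to free energy the hydrogen member's barrier moves by -3.9 kcal/mol and the bromo member's by -3.9 kcal/mol: taken as the bromo member's barrier less the hydrogen member's, the gap is +1.5 kcal/mol before the change and after, no move to the tenth. Among 213 counted pairs that 178 reactions of the class form, the same change of the kind of energy moves a barrier by 4.1 kcal/mol in the median and a pair's gap by 0.3 kcal/mol, sizes without sign; eight of ten gaps move by 0.6 kcal/mol or less; 60 of the pairs have a gap that is called in electronic energy: in free energy the order is kept in 41 of these, turned round in none and too close to call in 19; this pair is one of those counted. For a further pair of this class, take the gap in electronic energy as the estimate of the gap in free energy, usually to within 0.6 kcal/mol; a barrier by itself moves by 4.1 kcal/mol in the median, at least twice as far as a gap (0.3 kcal/mol); these numbers leave aside how near the harmonic treatment comes to the truth. This pair's gap moves by 0.0 kcal/mol, within the 0.6 kcal/mol that eight of ten keep; the order of the two holds, with the hydrogen member the lower in electronic energy as in free energy.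

How often such an estimate holds was counted on some computed cases of the class; for further cases it may hold less often.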